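Which bonds change when the four-membered ring of this step opens, and what separates its two sides? The step as drawn is `COC(=O)O[C:8]1=[CH:5][C@@H:6](OC)[C:9]1=O>>COC(=O)O[C:8](/[CH:5]=[CH:6]\OC)=[C:9]=O`. In the reactant, C8 carries a methyl carbonate group through oxygen, C6 carries a methoxy group and one hydrogen, C5 carries one hydrogen, and C9 is the carbonyl carbon. The atoms C8, C5, C6 and C9 make up the four-membered ring, and C6 is a stereocentre. The step drawn here, read from left to right, is an electrocyclic ring opening of a cyclobutenone to a vinylketene. Each side of the step is one molecule, and the product is an open chain built from the same atoms as the reactant. C9-C6 breaks, and no bond appears between atoms that were apart in the reactant. C9-C8 rises to a double bond, and C9 becomes the central carbon of the ketene, doubly bonded to C8 on one side and to its oxygen on the other. C5-C6 rises to a double bond. C8-C5 drops to a single bond. The stereocentre at C6 is gone: C6 is now an alkene carbon, and the double bond at C5 and C6 is drawn with C8 and the methoxy oxygen cis. The methyl carbonate group now sits on the ketene carbon C8, and the methoxy group sits on the alkene end C6. The level is B3LYP-D3(BJ)/def2-SVP in the gas phase, for geometries and harmonic frequencies too; the two reaction energies told here are taken between the reactant and the product, each at its lowest located minimum, as the product side's energy less the reactant side's; in this class one molecule becomes another; each species counts as an ideal gas at 1 atm, 298.15 K. The electronic reaction energy of this step, 0.8 kcal/mol, becomes -2.5 kcal/mol in free energy: the correction amounts to -3.3 kcal/mol. Zero-point energy and thermal enthalpy give -0.4 kcal/mol of the correction, the entropy term -2.9 kcal/mol. Across all classes, over 14,077 computed steps in which one molecule becomes another (none larger than 26 non-hydrogen atoms), the corrections centre on a median of 0.0 kcal/mol, with four in five between -1.7 kcal/mol and +2.8 kcal/mol; for any such step of a class not counted here the electronic reaction energy stands as the estimate; margin 2.8 kcal/mol. For the 919 steps counted in this class alone the correction has a median of -1.8 kcal/mol and spans -2.7 kcal/mol to -0.9 kcal/mol in four cases of five; this step's own correction lies under that range. To estimate the reaction energy in free energy of a further step of this class, take 1.8 kcal/mol off its electronic reaction energy and allow 0.9 kcal/mol (how far that range reaches from its median); what the margin covers is the correction's spread, not the error of a reaction energy. Here the rule by the count of molecules leaves 0.8 kcal/mol as it stands, and the calculation gives -2.5 kcal/mol: a gap of 3.3 kcal/mol, outside that rule's margin of 2.8 kcal/mol. With the class known, 0.8 kcal/mol less 1.8 kcal/mol comes to -1.0 kcal/mol, which leaves 1.5 kcal/mol to the computed -2.5 kcal/mol, outside the class's margin of 0.9 kcal/mol; on this step the class's rule is the closer of the two. On the same geometries the more reliable ωB97M-V/def2-TZVP gives this step an electronic reaction energy of +6.0 kcal/mol. In free energy that makes +2.7 kcal/mol, which is uphill, not downhill.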